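`COC(OC)c1cc[c:8]([N+:7]#[C-:1])cc1`

Looking at the drawing first: C8 is a carbon of a benzene ring and carries N7, and N7 carries the terminal carbon C1. N7 has the formal plus and C1 the formal minus. Across the ring from C8 sits a dimethoxymethyl group, well away from the reacting atoms. The whole step as drawn: `COC(OC)c1cc[c:8]([N+:7]#[C-:1])cc1>>COC(OC)c1cc[c:8]([C:1]#[N:7])cc1`.

As drawn, from left to right, this step is a rearrangement of an isocyanide to a nitrile.

Reading the two sides, C8-N7 breaks and the new bond C8-C1 forms.

What would one guess from this alone? The forecaster pictured the carbon-nitrogen unit pivoting about C8 through a three-centre arrangement bridged by N7 and C1. It reasoned that C8 would have to partly sever its bond to N7 before the new bond to C1 was well developed. It thought that the ring could delocalize developing charge. The forecaster assumed that the group opposite C8 would be neither a strong donor nor a strong acceptor, and it reasoned that the barrier should be close to that of the unsubstituted ring. The nitrile was expected to lie below the isocyanide. The forecaster reasoned that the isocyanide should pay for its charge separation and a weaker ring-nitrogen bond. It argued that a divalent carbon becoming tetravalent should recover energy.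

Now the numbers, and first the convention: barriers are counted from the reactant at its lowest located minimum; unless something else is named they are given in electronic energy, in the gas phase, at ωB97M-V/def2-TZVP//B3LYP-D3(BJ)/def2-SVP.

The calculation gives a barrier of 37.2 kcal/mol in electronic energy above the reactant at its lowest located minimum at ωB97M-V/def2-TZVP//B3LYP-D3(BJ)/def2-SVP in the gas phase.

On the height of the saddle point, the blind forecast of 38.0 kcal/mol for the barrier in electronic energy above the reactant at its lowest located minimum at ωB97M-V/def2-TZVP//B3LYP-D3(BJ)/def2-SVP in the gas phase was 0.8 kcal/mol too high, which counts as a hit.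

Next, the kinds of energy, one at a time. Zero-point energy is the vibrational energy a molecule keeps even in its lowest vibrational state.

Going from electronic energy to electronic energy with zero-point energy at B3LYP-D3(BJ)/def2-SVP in the gas phase lowers the barrier, counted from the reactant at its lowest located minimum, by 1.7 kcal/mol. The barrier itself then stands at a barrier of 35.5 kcal/mol in electronic energy with zero-point energy above the reactant at its lowest located minimum at ωB97M-V/def2-TZVP//B3LYP-D3(BJ)/def2-SVP in the gas phase.

One kind along, going from electronic energy to enthalpy at B3LYP-D3(BJ)/def2-SVP in the gas phase lowers the barrier, counted from the reactant at its lowest located minimum, by 1.8 kcal/mol. That leaves a barrier of 35.4 kcal/mol in enthalpy above the reactant at its lowest located minimum at ωB97M-V/def2-TZVP//B3LYP-D3(BJ)/def2-SVP in the gas phase.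

Going from electronic energy to free energy (harmonic, 1 atm) at B3LYP-D3(BJ)/def2-SVP in the gas phase lowers the barrier, counted from the reactant at its lowest located minimum, by 1.5 kcal/mol. The value to note here is a barrier of 35.7 kcal/mol in free energy (harmonic, 1 atm) above the reactant at its lowest located minimum at ωB97M-V/def2-TZVP//B3LYP-D3(BJ)/def2-SVP in the gas phase.

Swapping the treatment of the low modes brings a barrier of 35.7 kcal/mol in free energy (low modes after Grimme, 1 atm) above the reactant at its lowest located minimum at ωB97M-V/def2-TZVP//B3LYP-D3(BJ)/def2-SVP in the gas phase. Changing the standard state brings a barrier of 35.7 kcal/mol in free energy (harmonic, 1 M) above the reactant at its lowest located minimum at ωB97M-V/def2-TZVP//B3LYP-D3(BJ)/def2-SVP in the gas phase. Changing both at once brings a barrier of 35.7 kcal/mol in free energy (low modes after Grimme, 1 M) above the reactant at its lowest located minimum at ωB97M-V/def2-TZVP//B3LYP-D3(BJ)/def2-SVP in the gas phase.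

Where does the count start? The minimum at the reactant end of the path is a starting point of its own. The path itself offers a barrier of 37.2 kcal/mol in electronic energy above the minimum at the reactant end of the path at ωB97M-V/def2-TZVP//B3LYP-D3(BJ)/def2-SVP in the gas phase.

Last, where the step leads, with C1 now on the ring. The two ends of the path come out with a reaction energy of -19.3 kcal/mol in electronic energy between the minima at the two ends of the path at B3LYP-D3(BJ)/def2-SVP in the gas phase. Next comes a reaction energy of -19.8 kcal/mol in electronic energy between the minima at the two ends of the path at ωB97M-V/def2-TZVP//B3LYP-D3(BJ)/def2-SVP in the gas phase. Beside these stands a reaction energy of -19.8 kcal/mol in electronic energy between the separate, relaxed molecules of the two sides at ωB97M-V/def2-TZVP//B3LYP-D3(BJ)/def2-SVP in the gas phase. As for the overall energy change, the blind forecast of -22.0 kcal/mol for the reaction energy in electronic energy between the separate, relaxed molecules of the two sides at ωB97M-V/def2-TZVP//B3LYP-D3(BJ)/def2-SVP in the gas phase was 2.2 kcal/mol too low.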